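The bonds to be made and broken can be read off the reaction as drawn: `C/[N:9]=[N+:5](\C)[N-:3]C(=O)C(F)(F)F.CO/[CH:2]=[CH:4]/C>>CO[C@H:2]1[N:3](C(=O)C(F)(F)F)[N:5](C)[N:9](C)[C@@H:4]1C`. The step drawn here, read from left to right, is a 1,3-dipolar cycloaddition of an azimine to an alkene. Two new bonds have to be made, N9-C4 and N3-C2. Nothing breaks outright. N9-N5 drops to a single bond, and C4-C2 drops to a single bond. N5-N3 is drawn single on both sides of the arrow. The azimine is a chain of three nitrogens. N9, the uncharged end, carries a methyl group and is drawn double-bonded to N5. N5, the middle nitrogen, carries a second methyl group and the formal positive charge. N3, the other end, carries the formal negative charge and a trifluoroacetyl group, joined through its carbonyl carbon. In the alkene, C2 bears a methoxy group, joined through oxygen, and one hydrogen. C4 bears a methyl group and one hydrogen. The methoxy and methyl groups are drawn trans across the double bond. The methyl-bearing carbon C4 pairs with the methyl-bearing end N9, and the methoxy-bearing carbon C2 pairs with the acylated end N3. The transition state of this step is endo, and at this saddle point the reacting atoms form a ring of five atoms. Endo and exo go by the alkene's methyl group here, and not by its ether group. The product holds a new ring of three nitrogens and two carbons, with both formal charges gone, and C2 and C4 now stand as stereocentres, each bearing a ring nitrogen. Both barriers are electronic energies in the gas phase, counted from the separated molecules, on geometries from B3LYP-D3(BJ)/def2-SVP. This step's barrier is 16.8 kcal/mol at B3LYP/def2-SVP and 6.2 kcal/mol at B3LYP-D3(BJ)/def2-SVP: it moves by -10.6 kcal/mol. Eight of ten of the 154 steps of its class computed alike show a move between -11.6 kcal/mol and -8.5 kcal/mol, with a median of -10.3 kcal/mol: this step lies inside that span. What to allow for on a next step of this class computed alike: 1.8 kcal/mol around the barrier at B3LYP/def2-SVP with the class's median added, as in eight of ten or more of these steps. For this step too the sum came within the allowance: 6.5 kcal/mol, 0.3 kcal/mol from its barrier at B3LYP-D3(BJ)/def2-SVP. On the same geometries the more reliable ωB97M-V/def2-TZVP gives this step a barrier of 15.0 kcal/mol.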